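How high is the barrier when this amide turns? Take the drawing first, and you will have the answer at the end of our walk.

`O(C)c1ccc(cc1)[C@@H:5](C([NH:7]c1ccc(C(C)(C)C)cc1)=O)[N:3]([C:8](=[O:6])[c:1]1occ[cH:2]1)[CH3:4]`

Both geometries and energies stem from OrbMol v2, a neural network potential. Put your finger on C8. It carries O6, and through C1 it carries a furan ring, whose oxygen sits on one flank of C1, with C2 on the other. Now move to N3, the neighbour of C8. It holds the methyl carbon C4 and the stereocentre C5. On C5 you find a methoxyphenyl ring and a second amide, whose nitrogen bears H7 and a tert-butylphenyl ring. The motion is a rotation around the carbon-nitrogen bond in a tertiary amide. You can picture the furan end and O6 as one paddle, with C4 and C5 as the other paddle, and the whole side chain on C5 swinging with it. The drawing shows you the bonds and leaves the shape in the dark, so let us put our questions to it one at a time.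

Which group faces O6 at each end? In the starting form C5 stands on the side of O6, and in the final form C4 does. How far round has the turn gone at the summit? At the top of the barrier the torsion O6-C8-N3-C5 comes to 72°; it is about 5° in the starting form and about 160° in the final form. The torsion angle O6-C8-N3-C4 reads -66° at the top of the barrier, against about -160° in the starting form and about -5° in the final form. Where do those groups point up there? At the top of the barrier C5 and C4 straddle the carbonyl plane and lean toward O6. Does the amide hydrogen H7 keep company with O6? At the top of the barrier the contact H7···O6 is 2.0 Å; it is 2.1 Å in the starting form and 3.3 Å in the final form.

What happens to the axis itself? C8-N3 runs from 1.36 Å in the starting form to 1.42 Å at the top of the barrier and to 1.36 Å in the final form. And what of the nitrogen at its end? The angle sum at N3 is 358° in the starting form, about 345° at the top of the barrier and 359° in the final form. Does the carbonyl respond? C8-O6 measures 1.22 Å at the top of the barrier, against 1.23 Å in the starting form and 1.22 Å in the final form. Does the furan ring sit still? A turn about C8-C1 comes with the motion. In the starting form the departure from flat about C8-C1 is about 20°, at the top of the barrier about 0°, in the final form about 20°. What about the bond that joins it to C8? C8-C1 comes to 1.46 Å at the top of the barrier, against 1.48 Å in the starting form and 1.48 Å in the final form.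

OrbMol v2 stands in for ωB97M-V/def2-TZVPD. Now you can return to the opening question: what does the climb cost?

The zero is the starting minimum, in gas-phase electronic energy, save where noted. The path carries a barrier of 16.0 kcal/mol in electronic energy. The path started from a single initial conformer. Beside that figure you can set 15.6 kcal/mol as the free energy of activation at 298 K and one atmosphere (low modes after Grimme). Just one of the two paths over the top was calculated. From the far side, the same summit gives a barrier of 11.9 kcal/mol in electronic energy for the way back. The step ends 4.1 kcal/mol above its start in electronic energy. In free energy at 298 K, end minus start is 3.2 kcal/mol.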